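Start with the drawing: `CC(=O)N(C)c1ccc[n:8][c:5]1[N:9]=[N+:1]=[N-:3]>>CC(=O)N(C)c1ccc[n:8]2[c:5]1[n:9][n:1][n:3]2`. C5 of the pyridine ring carries the azide through N9, and the ring nitrogen N8 stands right beside C5. On the other side of C5, the neighbouring ring carbon bears an amide nitrogen with one methyl group and one acetyl group. The azide chain runs from N9 through N1 to its far end, N3.

As drawn, from left to right, this step is an azide-tetrazole ring closure.

As drawn, the product carries a five-membered ring of four nitrogens and one carbon, fused to the six-membered pyridine ring. N8-N3 is the one bond that forms.

From these structures one would expect the lone pair of N8 to attack N3 while the azide bends toward the ring. The forecaster reasoned that this bending would cost some energy. It reasoned that the ring skeleton would hold N8 in place for the attack. The forecaster judged that the amide group would neither help N8 much nor block the closure. It thought the group would pull some electron density away through the acetyl group and raise the barrier slightly. The forming bond should still be long at the transition state. The forecaster reasoned that the closing ring would keep the two atoms close even before much bonding had developed.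

How far apart are N8 and N3 at the transition state? The optimised structure has N8-N3 at 2.01 Å at the transition state, and the path ends with N8-N3 at 1.35 Å at the product end of the path. The blind forecast of 2.00 Å for N8-N3 at the transition state came out 0.01 Å too short, which counts as a hit.

Now for the bonding at that point: the bond orders are of Wiberg's kind, in the IAO basis and the charges are IAO charges, at B3LYP-D3(BJ)/def2-SVP. The calculation finds an N8-N3 bond order of 0.42 at the transition state, beside a C5-N9 bond order of 1.15 and an N1-N3 bond order of 2.10. N8-N3 stands at 35% of its change in bond order, and this is an early transition state.

What happens to the charges on the two atoms that are joining up? The ring nitrogen carries -0.31 e on N8 at the reactant end of the path, then -0.18 e on N8 at the transition state. The azide end carries -0.13 e on N3 at the reactant end of the path, then -0.07 e on N3 at the transition state. As for the course of the closure, the path runs in one stage.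

That leaves the height of the climb and the place where the step ends. Here energies are given in electronic energy at ωB97M-V/def2-TZVP//B3LYP-D3(BJ)/def2-SVP in the gas phase, unless something else is named, and a barrier is counted from the reactant at its lowest located minimum. For this closure the calculation gives a barrier in electronic energy above the reactant at its lowest located minimum at ωB97M-V/def2-TZVP//B3LYP-D3(BJ)/def2-SVP in the gas phase that comes to 21.1 kcal/mol. The blind forecast of 22.0 kcal/mol for the barrier in electronic energy above the reactant at its lowest located minimum at ωB97M-V/def2-TZVP//B3LYP-D3(BJ)/def2-SVP in the gas phase came out 0.9 kcal/mol too high, which counts as a hit. The step closes with a reaction energy of -4.0 kcal/mol in electronic energy between the separate, relaxed molecules of the two sides at ωB97M-V/def2-TZVP//B3LYP-D3(BJ)/def2-SVP in the gas phase.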